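The reactant end of the path holds two partners, still unjoined. One partner is the nitrone `C1CC[CH:1]=[N+:6]([O-:5])C1`, a six-membered ring with one nitrogen atom. The ring carbon C1 carries one hydrogen atom and is double-bonded to N6. N6 bears a formal positive charge and holds O5, which bears a formal negative charge. The other partner is the open-chain imine `C/[CH:8]=[N:7]/C`. C8 carries a methyl group and one hydrogen atom and is double-bonded to N7, and N7 carries a methyl group of its own.

As drawn, the two partners give one product: `C1CC[CH:1]=[N+:6]([O-:5])C1.C/[CH:8]=[N:7]/C>>C[C@H:8]1[C@H:1]2CCCC[N:6]2[O:5][N:7]1C`. As drawn, from left to right, this step is a 1,3-dipolar cycloaddition of a nitrone to an imine. This way round is one of two ways in which these two partners could add; calculation alone does not settle which way such partners take in an experiment.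

The drawing fixes what has to change. Two bonds form: C1-C8 joins the nitrone's carbon to the imine's carbon, and O5-N7 joins the nitrone's oxygen to the imine's nitrogen. C1-N6 drops to a single bond, and C8-N7 drops to a single bond. The product `C[C@H:8]1[C@H:1]2CCCC[N:6]2[O:5][N:7]1C` holds two rings, one six-membered and one five-membered, which share one bond. In that drawing O5 stands between N6 and N7, the formal charges on N6 and O5 are gone, and C1 and C8 are drawn as stereocentres.

Following the path takes a convention for its numbers. Unless the sentence names something else, read every energy as electronic energy at B3LYP-D3(BJ)/def2-SVP in the gas phase and every barrier as measured from the complex of the two partners. By bond order is meant the Wiberg bond order in the IAO basis, by charge the IAO charge.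

The atoms to watch are the two pairs that must join, C1 with C8 and O5 with N7. At 23% of the stretch of the path in which the bonds change, the electronic energy at B3LYP-D3(BJ)/def2-SVP in the gas phase is 15.4 kcal/mol above the complex of the two partners, with C1-C8 at 2.40 Å (bond order 0.13), O5-N7 at 2.38 Å (0.09).

Where does the transition state lie? The transition state comes at 58% of the stretch of the path in which the bonds change.

How high does that transition state stand? The calculation gives a 26.5 kcal/mol barrier above the complex of the two partners, in electronic energy at B3LYP-D3(BJ)/def2-SVP in the gas phase. Beside it stands a 29.7 kcal/mol barrier above the complex of the two partners, in electronic energy at ωB97M-V/def2-TZVP//B3LYP-D3(BJ)/def2-SVP in the gas phase.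

The shape of this transition state is endo: the methyl group on C8, the partner imine's carbon, points to the side of the dipole's middle atom, N6.

How far have the two forming bonds come at the transition state? At the transition state the two forming bonds stand, on average, at 50% of their change in bond order; under 40% counts as early and over 60% as late, so it is central; the per cent of the stretch measures something else, the place on the way. The path runs in one stage.

Beyond the transition state, the atoms to read remain C1 and C8, O5 and N7. At 76% of the stretch of the path in which the bonds change, the electronic energy at B3LYP-D3(BJ)/def2-SVP in the gas phase is 23.4 kcal/mol above the complex of the two partners, with C1-C8 at 1.68 Å (bond order 0.81), O5-N7 at 1.94 Å (0.56). The point at 76% of that stretch is not the path's end: its energy stands 9.3 kcal/mol above the minimum at the product end of the path. The step has a 14.1 kcal/mol reaction energy between the minima at the two ends of the path, in electronic energy at B3LYP-D3(BJ)/def2-SVP in the gas phase.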